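For the step `[nH]1nc(nn1)-c1ccccc1-c1ccc(Cn2c(=O)cc(OC[CH:1]=[CH2:3])[c:9]c2CC)cc1>>[CH2:3]1[c:9]2c(n(c(=O)cc2OC[CH:1]1)Cc1ccc(-c2ccccc2-c2nn[nH]n2)cc1)CC`, how long is the forming bond at the transition state and how high does the barrier lie?

C9 bears the unpaired electron as drawn and sits between the ring carbon carrying the allyloxy group and the ring carbon carrying the ethyl group. C3 is the terminal methylene of the allyl group, and C1 is its inner carbon, joined to the methylene on oxygen. One bond forms, C3-C9, and C3-C1 becomes a single bond. In the product the unpaired electron stands on C1. The drawing shows a closure of a six-membered ring by an aryl radical at an allyl group.

From the structures one would expect a very reactive radical at C9, with its unpaired electron in the ring plane. The forecaster reasoned that swapping a pi bond for a carbon-carbon sigma bond should release much energy. It concluded that the transition state should be early and the forming bond long. The forecaster also expected the short tether to add to the barrier, since C3 would have to reach the radical orbital at C9. It expected a further cost from twisting the chain so that the oxygen lone pair turns out of conjugation with the pyridone ring. The forecaster thought that the ring constraint might shorten the forming bond slightly.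

The alkene unit has C3-C1 measuring 1.32 Å at the start of the path. Turning to the forming bond, the calculation returns C3-C9 of length 2.35 Å in the transition state, with C3-C1 at 1.34 Å at the saddle point. The new ring has a C3-C9 distance of 1.52 Å at the path's end and C3-C1 measuring 1.48 Å at the product end. As to the forming bond, the blind forecast of 2.30 Å for C3-C9 in the transition state turned out 0.05 Å too short.

Both energies and geometries were taken from the neural network potential OrbMol v2. Counting starts at the starting minimum, in gas-phase electronic energy. The ring closure carries a barrier of 5.1 kcal/mol. The blind guess of 8.5 kcal/mol for the barrier came out 3.4 kcal/mol too high. The step as a whole shows a reaction energy that comes to -40.1 kcal/mol between the minima at either end. The path was traced from a single starting conformer. The potential approximates ωB97M-V with def2-TZVPD.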